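`C[C:9]1=[C:5](c2ncco2)[CH2:4][C:6](=[O:2])[CH2:3]1>>C[C:9]([C:5](c1ncco1)=[CH2:4])=[CH2:3].[C-:6]#[O+:2]`

`CC(C)[C:5]1=[C:9](C)[CH2:3][C:6](=[O:2])[CH2:4]1>>CC(C)[C:5]([C:9](C)=[CH2:3])=[CH2:4].[C-:6]#[O+:2]`

One class holds both reactions shown: taken from left to right as drawn, either one is a cheletropic loss of carbon monoxide from a cyclic ketone to a diene.

The single change between the two structures is the group on C5: the oxazol-2-yl member carries an oxazol-2-yl group there, the isopropyl member an isopropyl group. On the left-hand side of each reaction stands one molecule, a five-membered cyclic ketone with the ring atoms C3, C6, C4, C5 and C9 in that sequence; the carbonyl carbon C6 lies between the methylene carbons C3 and C4, and C5-C9 is the ring double bond. On the right-hand side stand two molecules: carbon monoxide, made up of C6 and O2, and an open-chain diene with the carbon chain C4, C5, C9, C3. In both reactions, C4-C6 and C3-C6 are gone on the right-hand side. C4-C5 and C9-C3 are single bonds on the left-hand side and double bonds on the right-hand side. C5-C9 is a double bond on the left-hand side and a single bond on the right-hand side. C6-O2 is a double bond on the left-hand side and a triple bond on the right-hand side. On each side the changed group stands on C5, itself an atom whose bonds change. On the left-hand side C5 is next to C4, one end of a bond that is gone; on the right-hand side C5 is an inner carbon of the diene, bonded to C4 and C9.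

For both members the reaction energy is taken between the separate, relaxed molecules of the two sides, right-hand side less left-hand side; reactants and products keep their gas-phase structures, and the solvent model is applied to these in a single-point calculation; the reaction energies compared are electronic ones, from the single level B3LYP-D3(BJ)/def2-SVP; lower means further towards the negative; at 1.0 kcal/mol or less apart, two reaction energies are too close to call.

The oxazol-2-yl member has a reaction energy of 35.8 kcal/mol in the gas phase, the isopropyl member one of 34.0 kcal/mol, so that the isopropyl member lies 1.8 kcal/mol lower.

In a conductor-like polarizable continuum model of toluene the reaction energy of the oxazol-2-yl member is 37.2 kcal/mol and that of the isopropyl member 35.3 kcal/mol; the difference comes to 1.9 kcal/mol, and the lower value belongs to the isopropyl member.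

The isopropyl member's reaction energy less the oxazol-2-yl member's equals the energy of an exchange on paper, in which the isopropyl member's reaction runs forwards and the oxazol-2-yl member's backwards.

As the medium changes, the oxazol-2-yl member's reaction energy shifts by +1.4 kcal/mol, the isopropyl member's by +1.3 kcal/mol; that takes the difference from -1.8 kcal/mol to -1.9 kcal/mol: a change of 0.1 kcal/mol.

Within the class (320 counted pairs from 264 reactions), a pair's difference changes by a median of 0.2 kcal/mol, against 1.3 kcal/mol for a reaction energy alone, both as sizes; in eight pairs out of ten the change is 0.4 kcal/mol or less; a lower member can be named in the gas phase in 192 pairs: in the conductor-like model of toluene the same member is lower in 178, the other in none, and the call is too close in 14; this pair was itself counted.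

If a further pair from the class is to be judged, no correction is applied: the difference in the gas phase is taken over in the conductor-like model of toluene, and eight times out of ten that misses by 0.4 kcal/mol or less; the lower member stays the lower in 178 of 192 pairs that can be ranked; single reaction energies are shifted at least twice as much, 1.3 kcal/mol against 0.2 kcal/mol in the median; the accuracy of the continuum model is not what these counts test.

For this pair the rule is off by 0.1 kcal/mol, a miss within the 0.4 kcal/mol that covers eight pairs in ten; and the isopropyl member keeps the lower reaction energy from the gas phase to the conductor-like model of toluene.

How often such an estimate holds was counted on some computed cases of the class; for further cases it may hold less often.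

On the same geometries the more reliable ωB97M-V/def2-TZVP gives gas-phase reaction energies of +29.1 kcal/mol for the oxazol-2-yl member and +27.8 kcal/mol for the isopropyl member.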